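Both starting molecules carry a trifluoromethyl group, and in each that group stands directly on a reacting carbon: `O=[C:4]=[CH:3]C(F)(F)F.O=[C:5]=[CH:6]C(F)(F)F>>O=[C:4]1[C@@H:3](C(F)(F)F)[C:5](=O)[C@@H:6]1C(F)(F)F`. The step drawn here, read from left to right, is a [2+2] cycloaddition of two ketenes to a cyclobutane-1,3-dione.

The two partners are the same compound, and the labels are there to tell them apart. In one, C4 is the central ketene carbon: it holds a double bond to oxygen and a double bond to C3, and it bears no hydrogen and no other substituent. C3 is the end carbon of that ketene unit, and it bears one hydrogen and the trifluoromethyl group. The other partner repeats this arrangement, with C5 as the central ketene carbon and C6 as the carbon with the hydrogen and the trifluoromethyl group. The three fluorine atoms of each group sit on the group's own carbon, which is bonded to C3 or C6. Each partner therefore offers two reacting carbons, a central one and a substituted one.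

The pairing as drawn is crosswise. C3-C5 forms, joining the substituted carbon of one partner to the central carbon of the other. C4-C6 forms and joins the remaining pair. C3-C4 drops to a single bond, and C6-C5 drops to a single bond. The two carbon-oxygen double bonds are drawn unchanged on both sides of the arrow, and each hydrogen and each trifluoromethyl group stays on its carbon.

What is new in the product is a four-membered ring of carbon atoms. Its ketone carbons C4 and C5 alternate around that ring with C3 and C6, each of which now has four single bonds and is drawn as a stereocentre.

Counted from the separated molecules; in this class two molecules meet at the saddle point; all at B3LYP-D3(BJ)/def2-SVP, geometries and harmonic frequencies too, as ideal gases at 298.15 K and 1 atm each. A Gibbs free energy of activation adds to the electronic barrier the changes in zero-point energy, thermal enthalpy and, times minus the temperature, entropy. 19.6 kcal/mol in electronic energy, 33.7 kcal/mol in free energy: a correction of +14.1 kcal/mol. The entropy term alone comes to +13.3 kcal/mol: at the saddle point two molecules move as one unit, and free motion has turned into vibration. 99 reactions of the class are counted: their median correction is +13.8 kcal/mol, and four of five run from +12.9 kcal/mol to +14.7 kcal/mol; here it lies inside that range. For a further reaction of the class: its electronic barrier plus 13.8 kcal/mol, margin 0.9 kcal/mol: enough in at least four of five counted reactions. Here: 19.6 kcal/mol plus 13.8 kcal/mol makes 33.4 kcal/mol, against 33.7 kcal/mol computed: 0.3 kcal/mol apart, inside the margin.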